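`CO[C:8]1=[C:9](c2ccccn2)[CH2:4][O:7][C:5](=O)[CH2:2]1>>CO[C:8]([C:9](c1ccccn1)=[CH2:4])=[CH2:2].O=[C:5]=[O:7]`

`CCC[C:9]1=[C:8](OC)[CH2:2][C:5](=O)[O:7][CH2:4]1>>CCC[C:9]([C:8](OC)=[CH2:2])=[CH2:4].O=[C:5]=[O:7]`

Read from left to right, both reactions drawn here are of one class: each is a retro-hetero-Diels-Alder loss of carbon dioxide from a 3,6-dihydro-2-pyranone to a diene.

The single change between the two structures is the group on C9: the 2-pyridyl member carries a 2-pyridyl ring there, bonded through the ring carbon next to the nitrogen, and the propyl member carries an unbranched propyl chain. Each reactant contains a six-membered ring running through C2, C8, C9, C4, O7 and C5 and back to C2. C5 is the carbonyl carbon of the ester group, with the ring oxygen O7 on one side and the methylene C2 on the other. C4 is another methylene, joining O7 to C9. C8 and C9 share the double bond of the ring, and C8 bears a methoxy group. In both members two ring bonds break: C2-C5 and C4-O7. Among the bonds that stay, C2-C8 rises to a double bond, C9-C4 rises to a double bond, C8-C9 drops to a single bond, and O7-C5 rises to a double bond. The varied group stands on C9, which belongs to neither breaking bond. C9 is an end of both C8-C9 and C9-C4, and it lies next to C4, which loses its bond to O7. The products are carbon dioxide, built from C5, O7 and the carbonyl oxygen, and a diene with double bonds between C2 and C8 and between C9 and C4. The diene keeps the methoxy group on C8 and the varied group on C9.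

The energies at both levels rest on the geometries optimised at B3LYP-D3(BJ)/def2-SVP; at 1.0 kcal/mol or less a gap counts as too close to call; either member's barrier starts from the reactant at its lowest located minimum; all barriers here are electronic energies in the gas phase.

The 2-pyridyl member's barrier stands at 32.9 kcal/mol and the propyl member's at 29.4 kcal/mol at B3LYP-D3(BJ)/def2-SVP; the propyl member's is the lower by 3.5 kcal/mol.

At ωB97M-V/def2-TZVP the calculation gives 36.1 kcal/mol for the 2-pyridyl member and 33.6 kcal/mol for the propyl member; between the two lies a gap of 2.5 kcal/mol, the propyl member being the lower.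

With the change of level the 2-pyridyl member's barrier moves by +3.2 kcal/mol and the propyl member's by +4.2 kcal/mol; taken as the propyl member's barrier less the 2-pyridyl member's, the gap is -3.5 kcal/mol at B3LYP-D3(BJ)/def2-SVP and -2.5 kcal/mol at ωB97M-V/def2-TZVP, a move of 1.0 kcal/mol.

Over 387 counted pairs, made of 306 reactions of this class, a barrier's move has a median size of 5.7 kcal/mol, a gap's move one of 0.6 kcal/mol, and eight of ten gaps move by no more than 1.3 kcal/mol; counted over the 267 pairs whose gap is called at B3LYP-D3(BJ)/def2-SVP: the same order at ωB97M-V/def2-TZVP in 226, the other order in none, too close to call in 41; this pair is among those counted.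

As for a further pair of this class, carry the gap over from B3LYP-D3(BJ)/def2-SVP to ωB97M-V/def2-TZVP unchanged and allow 1.3 kcal/mol, which covers eight cases of ten; a barrier by itself moves by 5.7 kcal/mol in the median, at least twice as far as a gap (0.6 kcal/mol); these numbers leave aside how near either level comes to the truth.

For this pair the gap's move is 1.0 kcal/mol: within the 1.3 kcal/mol that covers eight cases of ten; and the order stands: the lower barrier is the propyl member's at B3LYP-D3(BJ)/def2-SVP and at ωB97M-V/def2-TZVP.

How often such an estimate holds was counted on some computed cases of the class; for further cases it may hold less often.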